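`CO[C:8]1=[C:6](C)[C:5](=[O:9])[C:7](=[O:3])[N:2]1C`

The question is what happens to the barrier for loss of carbon monoxide from a five-membered ring when the methoxy group on C8 is exchanged for an isopropyl group.

The two reactants are `CO[C:8]1=[C:6](C)[C:5](=[O:9])[C:7](=[O:3])[N:2]1C` and `CC(C)[C:8]1=[C:6](C)[C:5](=O)[C:7](=[O:3])[N:2]1C`. Both have a ring of N2, C7, C5, C6 and C8, in which C7 and C5 are neighbouring carbonyl carbons. N2 and C6 each carry a methyl group, and C8 carries the group that varies. Two bonds break, N2-C7 and C7-C5, and C7 leaves with O3 as carbon monoxide. N2-C8 rises to a double bond, C6-C8 drops to a single bond, C5-C6 rises to a double bond and C7-O3 rises to a triple bond. The varied group therefore sits on an atom that keeps all its neighbours while two of its bonds change order. One of those neighbours, N2, loses its bond to C7.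

The forecaster reasoned that the isopropyl group would do little at any stage. It reasoned that the methoxy oxygen would push electron density from C8 through C6 into the neighbouring carbonyl and would lower the reactant. At the transition state that oxygen would compete with N2 for C8. The forecaster concluded that the stabilisation of the reactant would carry over only in part. The forecaster expected the isopropyl member to have the lower barrier and guessed how wide the gap between the two would be.

Energies are given in electronic energy at ωB97M-V/def2-TZVP//B3LYP-D3(BJ)/def2-SVP in the gas phase, unless something else is named, and a barrier is counted from the reactant at its lowest located minimum. On the direction of the effect, the blind forecast that the isopropyl member would have the lower barrier does not hold: the barrier in electronic energy above the reactant at its lowest located minimum at ωB97M-V/def2-TZVP//B3LYP-D3(BJ)/def2-SVP in the gas phase for the methoxy member, 46.5 kcal/mol, is lower than that for the isopropyl member, 49.5 kcal/mol. The blind forecast of 2.0 kcal/mol for the gap by which the isopropyl member would lie below the other, both barriers taken in electronic energy above the reactant at its lowest located minimum at ωB97M-V/def2-TZVP//B3LYP-D3(BJ)/def2-SVP in the gas phase, came out 5.0 kcal/mol too large. In the calculation, the barrier in electronic energy above the reactant at its lowest located minimum at ωB97M-V/def2-TZVP//B3LYP-D3(BJ)/def2-SVP in the gas phase of the isopropyl member lies 3.0 kcal/mol above that of the methoxy member. Counted at the level of the geometries, the barrier in electronic energy above the reactant at its lowest located minimum at B3LYP-D3(BJ)/def2-SVP in the gas phase for the methoxy member, 49.2 kcal/mol, is lower than that for the isopropyl member, 52.2 kcal/mol.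

The next question is how far each transition state has come along the two breaking bonds. N2-C7 touches an atom bonded to C8, whereas C7-C5 is reached through C6. Bond orders are Wiberg bond orders in the IAO basis and charges are IAO charges, at B3LYP-D3(BJ)/def2-SVP. The two members are about the same in the share of its change in bond order that N2-C7 has made, the share of its change in bond order that C7-C5 has made, the charge on C7 and the charge on C5, all at the transition state. Within one member, at the transition state of the isopropyl member, C7-C5 and N2-C7 are about equally far along. As for the position on the reaction path, the transition state is late in both members.

The step ends at carbon monoxide and the open-chain product, `C/N=C(\OC)C(C)=C=O` in one member and `C/N=C(/C(C)=C=O)C(C)C` in the other. The reaction energy in electronic energy between the separate, relaxed molecules of the two sides at ωB97M-V/def2-TZVP//B3LYP-D3(BJ)/def2-SVP in the gas phase for the methoxy member, 32.0 kcal/mol, is lower than that for the isopropyl member, 33.1 kcal/mol.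

One reacting atom remains to compare at the saddle point: N2, the ring atom bonded to C8 that loses C7. The charge on N2 at the transition state of the methoxy member, -0.30 e, is more negative than that at the transition state of the isopropyl member, -0.24 e.

Does the barrier go along with the charge on N2?

In this pair the lower barrier in electronic energy above the reactant at its lowest located minimum at ωB97M-V/def2-TZVP//B3LYP-D3(BJ)/def2-SVP in the gas phase goes with the more negative charge on N2 at the transition state.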